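The question: how high is the barrier of the step below, and by how much does that number differ from level to level on one set of structures?

In `O=[C:5]=[C:7](Cl)Cl.N#CC[C:6]#[CH:4]>>N#CC[C:6]1=[CH:4][C:5](=O)[C:7]1(Cl)Cl`, C7 carries two chlorine atoms and is double-bonded to C5, which carries the oxygen. C6 carries a methylene group that bears the cyano group, and C4 carries a hydrogen. Two bonds form, C7-C6 and C5-C4, and the drawn product holds a four-membered ring of C4, C5, C6 and C7. C7-C5 drops to a single bond. C4-C6 is drawn triple on the left and double on the right. The step drawn here, read from left to right, is a [2+2] cycloaddition of a ketene with an alkyne to a cyclobutenone.

The saddle point and the minima on both sides were optimised at B3LYP-D3(BJ)/def2-SVP, and each other level named below is a single point on those structures. How high does the saddle point stand at the level of the geometry? What do the other two levels give for it? What follows is electronic energy at B3LYP-D3(BJ)/def2-SVP in the gas phase, with each barrier counted from the separated molecules, wherever nothing else is named.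

The calculation gives the step a barrier of 12.7 kcal/mol above the separated molecules, in electronic energy at B3LYP-D3(BJ)/def2-SVP in the gas phase. Next comes the same functional with another basis set, a single point that carries a barrier of 11.0 kcal/mol above the separated molecules, in electronic energy at B3LYP-D3(BJ)/6-31G(d)//B3LYP-D3(BJ)/def2-SVP in the gas phase. The third level has another functional and another basis set, and its single point comes out with a barrier of 19.9 kcal/mol above the separated molecules, in electronic energy at M06-2X/def2-TZVP//B3LYP-D3(BJ)/def2-SVP in the gas phase.

Now the energy of the step from one side to the other. At the level of the geometry, the step has a reaction energy that comes to -60.6 kcal/mol between the separate, relaxed molecules of the two sides, in electronic energy at B3LYP-D3(BJ)/def2-SVP in the gas phase. The single point with the other basis set yields a reaction energy that comes to -62.6 kcal/mol between the separate, relaxed molecules of the two sides, in electronic energy at B3LYP-D3(BJ)/6-31G(d)//B3LYP-D3(BJ)/def2-SVP in the gas phase. The third level arrives at a reaction energy that comes to -54.0 kcal/mol between the separate, relaxed molecules of the two sides, in electronic energy at M06-2X/def2-TZVP//B3LYP-D3(BJ)/def2-SVP in the gas phase.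

How far, and in which direction, does each single point stand from the barrier at the level of the geometry? For the other basis set, set against B3LYP-D3(BJ)/def2-SVP, B3LYP-D3(BJ)/6-31G(d)//B3LYP-D3(BJ)/def2-SVP lowers the barrier, counted from the separated molecules, by 1.7 kcal/mol; both barriers are in electronic energy in the gas phase. For the third level, set against B3LYP-D3(BJ)/def2-SVP, M06-2X/def2-TZVP//B3LYP-D3(BJ)/def2-SVP raises the barrier, counted from the separated molecules, by 7.2 kcal/mol; both barriers are in electronic energy in the gas phase.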